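The bonds to be made and broken are read from the named atoms of this reaction: `C/[CH:5]=[C:1](/C)[CH:2](C)[CH:7](C)[NH2:6]>>C[CH2:5]/[C:1](C)=[CH:2]\C.[H]/[N:6]=[CH:7]\C`. Sorted by what happens to the bonds, this step stands with steps that start from one molecule, from two public data sets, recomputed alike, in which likewise a carbon-hydrogen bond forms, a carbon-carbon bond breaks, a hydrogen-nitrogen bond breaks, a carbon-carbon single bond becomes a double bond, a carbon-nitrogen single bond becomes a double bond and a carbon-carbon double bond becomes a single bond. Membership goes by the changing bonds and by which of them share an atom, not by what else the molecule bears; the largest member has 10 non-hydrogen atoms.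

C5-H6 has to be made, and N6-H6 and C2-C7 have to be broken. The starting molecule, `C/[CH:5]=[C:1](/C)[CH:2](C)[CH:7](C)[NH2:6]`, is an open-chain primary amine with a carbon-carbon double bond between C5 and C1. Two saturated carbons, C2 and C7, link that double bond to the nitrogen N6. C5 carries one hydrogen and one methyl group, and C1 carries a methyl group. C2 carries one hydrogen and one methyl group, and C7 carries one hydrogen, one methyl group and N6. N6 has two hydrogens, and H6 is one of them. C7-N6 rises to a double bond, C2-C1 rises to a double bond and C1-C5 drops to a single bond. At the saddle point the reacting atoms form a ring of six atoms. The step gives two molecules. In the alkene `C/[CH:2]=[C:1](/C)[CH2:5]C`, the new double bond joins C1 and C2, and C5 is now a methylene carbon bearing the former H6. In the imine `[H]/[N:6]=[CH:7]\C`, the new double bond joins C7 and N6, and N6 bears one hydrogen.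

Barriers from the minimum at the reactant end of the path, in electronic energy, in the gas phase, on geometries optimised at B3LYP-D3(BJ)/def2-SVP. Between M06-2X/def2-TZVP and ωB97M-V/def2-TZVP this step's barrier moves by +1.4 kcal/mol: from 52.0 kcal/mol to 53.4 kcal/mol. Over 62 steps of the class, computed alike, that change has a median of +1.4 kcal/mol; its middle eight tenths run from -0.2 kcal/mol to +2.1 kcal/mol: this step lies inside that span. A median move of +1.4 kcal/mol is less than the scatter around it: the allowance counts for more than the median; the barrier at ωB97M-V/def2-TZVP of a next step computed alike is estimated by its barrier at M06-2X/def2-TZVP with the class's median added, give or take 1.6 kcal/mol: of the steps counted, eight of ten or more bear that out. This step's own barriers, 52.0 kcal/mol at M06-2X/def2-TZVP and 53.4 kcal/mol at ωB97M-V/def2-TZVP, differ by 1.4 kcal/mol; the class's median added gives a sum of 53.4 kcal/mol, 0.0 kcal/mol away: within the allowance. The 62 steps counted include this step.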